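In `c1coc(COc2ccc([C@@H](C3CC3)[OH:7])cc2)c1.Cn1cc[n+:5]([C:8](C)=O)c1.CC(=O)[O-:9]>>C[C:8](=O)[O:7][C@@H](c1ccc(OCc2ccco2)cc1)C1CC1.CC(=O)[OH:9].Cn1cc[n:5]c1`, the hydroxyl oxygen O7 of the substrate bears H7 and sits on a carbon that also carries a hydrogen, a cyclopropyl ring and a benzene ring. That benzene ring holds, para to this carbon, an oxygen linked through a methylene group to a furan ring. In the acetyl methylimidazolium, C8 carries a methyl group and a doubly bonded oxygen, and its third neighbour is N5 of an imidazolium ring whose other nitrogen bears a methyl group. As drawn, N5 carries the formal positive charge. The acetate supplies O9, which carries a formal negative charge. The step is an acyl transfer from an acyl imidazolium ion to an alcohol, with a carboxylate taking the proton. Comparing the two sides of the equation, O7-C8 and H7-O9 form, while C8-N5 and O7-H7 break. The products are the acetate ester of the substrate, acetic acid and neutral methylimidazole.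

What separates O7 from C8 at the transition state? Where does H7 stand between O7 and O9? How long is C8-N5 there? In the reactant, the bonds that must break show C8-N5 measuring 1.45 Å at the reactant end of the path and O7-H7 at 1.01 Å at the path's start. The optimised transition state has C8-N5 of length 1.50 Å in the transition structure and O7-H7 at 1.14 Å in the transition structure. Its forming bonds appear as O7-C8 at 1.90 Å at the saddle point and H7-O9 at 1.29 Å at the saddle point. The products have O7-C8 at 1.34 Å at the product end of the path and H7-O9 at 1.01 Å at the product end.

What bonding goes with these distances at the transition state, and how much of C8-N5 remains beside the new contact to O7? Here, the bond orders are of Wiberg's kind, by GFN2-xTB. For the bonds that form, the transition state has O7-C8 with a bond order of 0.36 at the saddle point and H7-O9 with a bond order of 0.33. For the bonds that break, it has C8-N5 with a bond order of 0.84 and O7-H7 with a bond order of 0.50.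

The open questions now concern energy: what is the barrier, and where does the step lie overall? The origin of energies and geometries is OrbMol v2, which is a neural network potential. The potential aims to copy ωB97M-V/def2-TZVPD. A small network taught on like steps at the potential's target DFT level corrected each electronic energy. For what comes next, counting starts at the minimum on the reactant side, with gas-phase electronic energy; at the start of the path the molecules form a single complex. The calculation gives a 4.7 kcal/mol barrier for this step. For the products, the computed result is an energy change of -33.8 kcal/mol, from one end of the path to the other, with the products still together as one complex. Just one starting arrangement and conformer of the partners was followed. Zero-point energy is not part of the electronic energies, and a hydrogen moves in this step. Not drawn is a hydrogen bond at the end, from the former H7 to N5. The path ends with the imidazole off the carbon, and a shallow adduct in between cannot be ruled out at the reference level.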